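`C[Si](C)(C)[N:9]=[N+:3]=[N-:6].CC[C:2]#[CH:1]`

The ring in which the bonds change has five atoms: N9, N3 and N6 of the azide `C[Si](C)(C)N=[N+]=[N-]`, and C2 and C1 of an alkyne. Written with labels on the reacting atoms, the step for the ethyl member runs `C[Si](C)(C)[N:9]=[N+:3]=[N-:6].CC[C:2]#[CH:1]>>CC[c:2]1[n:9]([Si](C)(C)C)[n:3][n:6][cH:1]1`. Two new bonds close this ring: N9-C2 forms at one end of the azide and N6-C1 forms at the other. Each of them joins a nitrogen atom to a carbon atom. Nothing breaks outright: N9-N3, N3-N6 and C2-C1 remain in the product as bonds of the ring, and no atom leaves. The azide enters as a chain of three nitrogen atoms, drawn with a formal positive charge on N3 and a formal negative charge on N6. N9 carries silicon with its three methyl groups, and silicon stays on N9 throughout. The alkyne enters with a triple bond between C2 and C1, and C1 bears a hydrogen atom. The product `CC[c:2]1[cH:1][n:6][n:3][n:9]1[Si](C)(C)C` has a ring of three nitrogen atoms and two carbon atoms, drawn with no formal charge. Around that ring, N9 is joined to N3, N3 to N6, N6 to C1, C1 to C2, and C2 back to N9. The silicon-bearing N9 and the substituted C2 are therefore neighbours in the ring. All four members share this azide, this connectivity and these two new bonds, with the hydrogen-bearing C1 joined to N6 and the substituted C2 joined to N9.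

What varies is the group on C2. It stands directly on one of the two carbon atoms that take up a new bond, two bonds from C1 and, in the product, two bonds from N9. The ethyl member `[CH:1]#[C:2]CC` attaches C2 to a carbon atom, the methylthio member `[CH:1]#[C:2]SC` to a sulfur atom that carries a methyl group, the chloro member `[CH:1]#[C:2]Cl` to chlorine and the bromo member `[CH:1]#[C:2]Br` to bromine. By the group on C2, the members fall into two pairs. In the chloro and bromo members the group is a single halogen atom. In the ethyl and methylthio members it is a chain of two heavy atoms, joined to C2 through carbon in one and through sulfur in the other. The ring at the transition state has five atoms in all four members and gives no grouping.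

Three questions are open. How high is the barrier in each member? Which other quantity changes from member to member along with it? And how far, and how evenly, have N9-C2 and N6-C1 come at the transition state?

For the energies, what follows is electronic energy at ωB97M-V/def2-TZVP on geometries from B3LYP-D3(BJ)/def2-SVP in the gas phase wherever nothing else is named, with each barrier counted from the separated molecules. The pair with a two-atom group comes up for comparison at once: the barrier in electronic energy above the separated molecules at ωB97M-V/def2-TZVP//B3LYP-D3(BJ)/def2-SVP in the gas phase for the ethyl member, 22.8 kcal/mol, is higher than that for the methylthio member, 20.7 kcal/mol. The halogen pair is next: the barrier in electronic energy above the separated molecules at ωB97M-V/def2-TZVP//B3LYP-D3(BJ)/def2-SVP in the gas phase for the chloro member, 21.9 kcal/mol, and that for the bromo member, 21.7 kcal/mol, are about the same. For the whole set the calculation finds a range of 2.1 kcal/mol between the lowest and the highest value of the barrier in electronic energy above the separated molecules at ωB97M-V/def2-TZVP//B3LYP-D3(BJ)/def2-SVP in the gas phase in the series. A second set of barriers spans a range of 3.3 kcal/mol between the lowest and the highest value of the barrier in electronic energy above the separated molecules at B3LYP-D3(BJ)/def2-SVP in the gas phase in the series.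

Does the reaction energy change from member to member along with the barrier? All four steps turn an azide chain and a triple bond into one ring, and the products differ in the group on C2 alone, as `CSc1cnnn1[Si](C)(C)C`, `C[Si](C)(C)n1nncc1Cl` and `C[Si](C)(C)n1nncc1Br` show beside the ethyl product. In rising order of the reaction energy in electronic energy between the separate, relaxed molecules of the two sides at ωB97M-V/def2-TZVP//B3LYP-D3(BJ)/def2-SVP in the gas phase: the chloro member, -71.4 kcal/mol, and the bromo member, -70.8 kcal/mol, about the same; the methylthio member, -66.3 kcal/mol, and the ethyl member, -65.9 kcal/mol, about the same.

The next quantity is a length. The group stands on one atom of N9-C2, and it is two bonds from C1, the carbon end of N6-C1. How long is each of the two at the saddle point, member by member? In rising order of the length of N6-C1 at the transition state: the ethyl member, 2.09 Å, and the methylthio member, 2.09 Å, about the same; the bromo member, 2.18 Å, and the chloro member, 2.20 Å, about the same. Each member's two lengths can then stand side by side. In the pair with a two-atom group, N9-C2 at the transition state of the ethyl member, 2.22 Å, is longer than N6-C1, 2.09 Å, and N9-C2 at the transition state of the methylthio member, 2.19 Å, is longer than N6-C1, 2.09 Å. In the halogen pair, N9-C2 at the transition state of the chloro member, 2.14 Å, is shorter than N6-C1, 2.20 Å, and N9-C2 at the transition state of the bromo member, 2.16 Å, and N6-C1, 2.18 Å, are about the same.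

A second measure of the two new bonds is their bond order, and here bond orders are Wiberg bond orders in the IAO basis, at B3LYP-D3(BJ)/def2-SVP. How far have they come at the saddle point, taken as a pair? The two forming bonds have made 24% of their change in bond order on average at the transition state of the ethyl member, and the two forming bonds have made 24% of their change in bond order on average at the transition state of the methylthio member. For the halogen pair, the two forming bonds have made 23% of their change in bond order on average at the transition state of the chloro member, and the two forming bonds have made 23% of their change in bond order on average at the transition state of the bromo member. Does one of the two bonds run ahead of its partner in any member? At the transition state of the ethyl member, N6-C1 and N9-C2 are about equally far along, and at the transition state of the methylthio member, N6-C1 and N9-C2 are about equally far along. Likewise, N9-C2 and N6-C1 are about equally far along at the transition state of the chloro member, and N9-C2 and N6-C1 are about equally far along at the transition state of the bromo member. Evenness also has a number of its own. The pair with a two-atom group carries a synchronicity of 0.93 at the transition state of the ethyl member and a synchronicity of 0.93 at the transition state of the methylthio member. The halogen pair carries a synchronicity of 0.96 at the transition state of the chloro member and a synchronicity of 0.98 at the transition state of the bromo member. Where on the path does the saddle point stand? The transition state is early in all four members.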